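On the alkene side of `[N-:5]=[N+:1]=[O:6].CC(C)C[CH:7]=[CH2:9]>>CC(C)C[C@@H:7]1[N:5]=[N:1][O:6][CH2:9]1`, C7 bears the isobutyl group and one hydrogen, while C9 is a bare methylene end. The other partner carries no group at all: N5 and O6 are its two ends, and N1 sits between them with the positive formal charge, while N5 has the negative one. Two bonds form, N5-C7 and O6-C9. C9-C7 drops to a single bond, and so does O6-N1. The product is a five-membered ring with the isobutyl group on C7.

The step drawn here, read from left to right, is a 1,3-dipolar cycloaddition of nitrous oxide to an alkene.

From these structures alone, what should the climb look like? The forecaster reasoned that bending the linear nitrogen-nitrogen-oxygen unit toward the ring would cost a great deal of energy. It argued that the frontier orbitals would match poorly with an unactivated alkene. The forecaster thought the isobutyl group would not lower the barrier much. On the far side, the forecaster reasoned that sigma bonds replacing pi bonds should put the product below the starting materials. It expected the weak nitrogen-oxygen bond and the nitrogen-nitrogen double bond to hold that gain back.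

How high is the climb, then? Unless something else is named, barriers are counted from the separated molecules and given in electronic energy, in the gas phase, at ωB97M-V/def2-TZVP//B3LYP-D3(BJ)/def2-SVP. The calculation finds a 28.8 kcal/mol barrier at ωB97M-V/def2-TZVP//B3LYP-D3(BJ)/def2-SVP in the gas phase, in electronic energy, above the separated molecules. The blind forecast of 29.0 kcal/mol for the barrier in electronic energy above the separated molecules at ωB97M-V/def2-TZVP//B3LYP-D3(BJ)/def2-SVP in the gas phase proved 0.2 kcal/mol too high, which counts as a hit.

That figure is bare electronic energy, and a working chemist will want to see the other kinds beside it. The first of them is a 30.1 kcal/mol barrier at ωB97M-V/def2-TZVP//B3LYP-D3(BJ)/def2-SVP in the gas phase, in electronic energy with zero-point energy, above the separated molecules. Next comes a 29.2 kcal/mol barrier at ωB97M-V/def2-TZVP//B3LYP-D3(BJ)/def2-SVP in the gas phase, in enthalpy, above the separated molecules. The same saddle point also stands at a 40.9 kcal/mol barrier at ωB97M-V/def2-TZVP//B3LYP-D3(BJ)/def2-SVP in the gas phase, in free energy (harmonic, 1 atm), above the separated molecules.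

The treatment of low modes after Grimme places each vibration's entropy between that of a harmonic oscillator and that of a free rotor, closer to the rotor the softer the vibration, while zero-point energy and enthalpy stay harmonic. That treatment yields a 41.3 kcal/mol barrier at ωB97M-V/def2-TZVP//B3LYP-D3(BJ)/def2-SVP in the gas phase, in free energy (low modes after Grimme, 1 atm), above the separated molecules. Over at the other standard state, the two free energies read as a 39.0 kcal/mol barrier at ωB97M-V/def2-TZVP//B3LYP-D3(BJ)/def2-SVP in the gas phase, in free energy (harmonic, 1 M), above the separated molecules and a 39.4 kcal/mol barrier at ωB97M-V/def2-TZVP//B3LYP-D3(BJ)/def2-SVP in the gas phase, in free energy (low modes after Grimme, 1 M), above the separated molecules.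

Other levels come next, on the same structures. The barrier in electronic energy above the separated molecules in the gas phase, always with the saddle point and the minima on both sides as optimised at B3LYP-D3(BJ)/def2-SVP, comes to 23.7 kcal/mol at B3LYP-D3(BJ)/def2-SVP, 28.0 kcal/mol at M06-2X/6-311+G(d,p), 31.4 kcal/mol at M06-2X/def2-TZVP and 28.8 kcal/mol at ωB97M-V/def2-TZVP. Taking these in turn, going from B3LYP-D3(BJ)/def2-SVP to M06-2X/6-311+G(d,p)//B3LYP-D3(BJ)/def2-SVP, in electronic energy in the gas phase, raises the barrier, counted from the separated molecules, by 4.3 kcal/mol. Likewise, going from B3LYP-D3(BJ)/def2-SVP to M06-2X/def2-TZVP//B3LYP-D3(BJ)/def2-SVP, in electronic energy in the gas phase, raises the barrier, counted from the separated molecules, by 7.7 kcal/mol.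

Solvent comes last. The barrier, counted from the separated molecules, moves by 0.0 kcal/mol on the way from the gas phase into a conductor-like polarizable continuum model of acetonitrile, at B3LYP-D3(BJ)/def2-SVP, in electronic energy: the two values count as about the same. In the second model of that solvent, the barrier, counted from the separated molecules, falls by 1.7 kcal/mol on the way from the gas phase into the SMD (solvation model based on density) continuum model of acetonitrile, at B3LYP-D3(BJ)/def2-SVP, in electronic energy. Turning to the other solvent, the barrier, counted from the separated molecules, moves by 0.0 kcal/mol on the way from the gas phase into a conductor-like polarizable continuum model of toluene, at B3LYP-D3(BJ)/def2-SVP, in electronic energy: the two values count as about the same. In its second model, the barrier, counted from the separated molecules, falls by 1.1 kcal/mol on the way from the gas phase into the SMD (solvation model based on density) continuum model of toluene, at B3LYP-D3(BJ)/def2-SVP, in electronic energy.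

That leaves the ring itself. The step closes with a -12.0 kcal/mol reaction energy at ωB97M-V/def2-TZVP//B3LYP-D3(BJ)/def2-SVP in the gas phase, in electronic energy, between the separate, relaxed molecules of the two sides. The blind forecast of -19.0 kcal/mol for the reaction energy in electronic energy between the separate, relaxed molecules of the two sides at ωB97M-V/def2-TZVP//B3LYP-D3(BJ)/def2-SVP in the gas phase proved 7.0 kcal/mol too low. The path shows a -9.3 kcal/mol reaction energy at ωB97M-V/def2-TZVP//B3LYP-D3(BJ)/def2-SVP in the gas phase, in electronic energy, between the minima at the two ends of the path. The geometry's own level gives a -4.0 kcal/mol reaction energy at B3LYP-D3(BJ)/def2-SVP in the gas phase, in electronic energy, between the minima at the two ends of the path.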